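`COC(=O)C1(C(=O)OC)CC[C:3](=[O+:8][O-:1])[CH2:6]C1`

A: The reactant has a ring of six atoms. C3 is one of them, and it carries O8 through a double bond. O8 bears a formal positive charge and carries O1, which bears a formal negative charge. Next to C3 in the ring sits C6, a methylene carbon that holds H6 and one further hydrogen. C3 has three bonded neighbours: O8, C6 and the ring methylene on its other side.

B: The two methyl ester groups stand elsewhere. Both sit on the ring carbon opposite C3, and one further methylene lies between that carbon and C6.

A: Neither ester group is on a reacting atom. The step as drawn is `COC(=O)C1(C(=O)OC)CC[C:3](=[O+:8][O-:1])[CH2:6]C1>>COC(=O)C1(C(=O)OC)CC[C:3]([O:8][OH:1])=[CH:6]C1`.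

B: I read it this way. H6-C6 breaks and H6-O1 forms. C6-C3 rises to a double bond, and C3-O8 drops to a single bond. H6 goes from C6 to O1, and C3 and O8 lie between those two atoms in the chain of bonds.

A: O8 stays bonded to C3 and to O1, and O1 now carries the former H6. C6 keeps one hydrogen, and the product has no formal charges. The ester groups and the other ring bonds are drawn alike on both sides.

A: As drawn, from left to right, this step is a 1,4-shift of a hydrogen from the syn alkyl group of a carbonyl oxide to its end oxygen.

B: How are the energies counted here?

A: Unless something else is named, barriers are counted from the minimum at the reactant end of the path and given in electronic energy, in the gas phase, at B3LYP-D3(BJ)/def2-SVP. By bond order is meant the Wiberg bond order in the IAO basis, by charge the IAO charge.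

B: Look at H6, at C6 and at O1.

A: 4% of the way along the stretch of the path in which the bonds change, the electronic energy at B3LYP-D3(BJ)/def2-SVP in the gas phase lies 4.9 kcal/mol above the minimum at the reactant end of the path; H6-O1 measures 1.98 Å (bond order 0.06), H6-C6 measures 1.11 Å (0.85).

B: Where does the transition state lie?

A: The transition state comes at 40% of the stretch of the path in which the bonds change. The two forming and breaking bonds have made 42% of their change in bond order at the transition state, on average: by that measure (under 40% early, over 60% late) it is central; where it lies on the way, in per cent of the stretch, is another measure.

B: How high is the barrier there?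

A: The step has a barrier that comes to 15.1 kcal/mol in electronic energy above the minimum at the reactant end of the path at B3LYP-D3(BJ)/def2-SVP in the gas phase. Beside it stands a barrier that comes to 14.7 kcal/mol in electronic energy above the minimum at the reactant end of the path at ωB97M-V/def2-TZVP//B3LYP-D3(BJ)/def2-SVP in the gas phase.

B: Now H6 again, with O1 and C6.

A: 97% of the way along the stretch of the path in which the bonds change, the electronic energy at B3LYP-D3(BJ)/def2-SVP in the gas phase lies 10.6 kcal/mol below the minimum at the reactant end of the path; H6-O1 measures 0.98 Å (bond order 0.81), H6-C6 measures 2.01 Å (0.05). The path goes on beyond the point at 97% of that stretch: the energy there is still 7.7 kcal/mol above the minimum at the product end of the path. The calculation arrives at a -18.3 kcal/mol reaction energy in electronic energy between the minima at the two ends of the path at B3LYP-D3(BJ)/def2-SVP in the gas phase.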